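On the six-membered lactone ring of `O=[C:3]1[CH2:7][C:8](c2cccc(Cl)c2)=[C:5](C(F)(F)F)[CH2:1][O:4]1`, each of the two alkene carbons bears a group: C8 carries the meta-chlorophenyl ring and C5 the trifluoromethyl group. These two groups stand on neighbouring carbons. C7 and C1 are methylene carbons, one on each side of that double bond. C7 is bonded to C8 and to the carbonyl carbon C3, while C1 is bonded to C5 and to the ring oxygen O4. The ester unit closes the ring: C3 bears the exocyclic carbonyl oxygen and is bonded to O4, and O4 is bonded to C1. The ring has no other substituents.

The reaction as drawn is `O=[C:3]1[CH2:7][C:8](c2cccc(Cl)c2)=[C:5](C(F)(F)F)[CH2:1][O:4]1>>O=[C:3]=[O:4].FC(F)(F)[C:5]([C:8](c1cccc(Cl)c1)=[CH2:7])=[CH2:1]`. Two ring bonds break in it, C7-C3 and C1-O4. These two breaks release C3 with both of its oxygen atoms as carbon dioxide, `O=[C:3]=[O:4]`, and O4-C3 rises to a double bond. The exocyclic carbonyl group of C3 becomes the other double bond of that molecule. What remains of the ring is the open-chain diene `[CH2:7]=[C:8]([C:5](=[CH2:1])C(F)(F)F)c1cccc(Cl)c1`, in which C7 and C1 are the terminal methylene carbons, each with its two hydrogens. In this diene C7-C8 and C5-C1 have risen to double bonds, and C8-C5 has dropped to a single bond. The aryl group and the trifluoromethyl group therefore stand on the two inner carbons of the diene, joined by that single bond. The chlorine atom and the three fluorine atoms lie on no bond that changes. All the bonds of the ring as drawn take part in the change, two by breaking and four by changing order.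

Each number in a solvent rests on single points at the gas-phase geometries, in electronic energy at B3LYP-D3(BJ)/def2-SVP, and is set against the gas phase; the barrier is counted from the minimum at the reactant end of the path; up to 0.5 kcal/mol counts as about the same.

The calculation gives the fragmentation of the ring a barrier of 37.8 kcal/mol in the gas phase.

Acetonitrile lowers the barrier by 1.0 kcal/mol in the conductor-like model and lowers it by 0.2 kcal/mol in SMD: the second counts as about the same as in the gas phase.

Toluene lowers the barrier by 0.4 kcal/mol in the conductor-like model and raises it by 0.2 kcal/mol in SMD: both count as about the same as in the gas phase.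

Acetonitrile leaves the barrier 0.6 kcal/mol below where toluene leaves it, both in the conductor-like model.

Charges are IAO charges.

The labelled atoms are the ring atoms as drawn, C1, C3, C5, C7, C8 and O4; at them C7-C3 and C1-O4 break, C7-C8, C5-C1 and O4-C3 rise to double bonds, and C8-C5 drops to a single bond.

Signs aside, the labelled atoms bear 0.24 e more charge at the transition state than at the reactant end of the path.

In every 100 steps computed alike whose labelled atoms bear over 0.10 e more charge, signs aside, at the transition state, acetonitrile in the conductor-like model lowers the barrier in 62, raises it in 17 and leaves it about the same in 21: this step belongs to the 62 with the lower barrier; in SMD acetonitrile leaves this step's barrier about the same.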